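`OCCC1C[O:8][CH2:9]1`

Let me start with the bonds. C9-H9a breaks. C9-H9b breaks. H9a-H9b forms. Both hydrogens sit on the same carbon, C9, in `OCCC1C[O:8][CH2:9]1`. That carbon is a ring methylene next to the ring oxygen O8, in a ring of four atoms. The hydroxyethyl chain hangs on the neighbouring ring carbon and takes no part.

What comes out? Dihydrogen, `[H][H]`, and `OCC[C@@H]1C[O+:8]=[C-:9]1`. In the drawn product C9 carries no hydrogen and a formal negative charge. O8 carries a formal positive charge. C9-O8 rises to a double bond in the drawing. The four-membered ring stays closed.

Now the saddle point. The reacting atoms there are C9, H9b and H9a. They form a ring of three atoms at the transition state. I commit to that picture: two hydrogens leave one carbon as a pair.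

Next I need an energy, and a convention for it. Here it is: what follows is electronic energy at B3LYP-D3(BJ)/def2-SVP in the gas phase wherever nothing else is named, with each barrier counted from the minimum at the reactant end of the path.

How high is the climb at the level that found the geometries? The calculation gives a barrier of 85.6 kcal/mol in electronic energy above the minimum at the reactant end of the path at B3LYP-D3(BJ)/def2-SVP in the gas phase. And where does the product side lie? The calculation puts it at a reaction energy of 73.8 kcal/mol in electronic energy between the minima at the two ends of the path at B3LYP-D3(BJ)/def2-SVP in the gas phase.

How does the number move when the level changes? I take the other functionals one by one. For the next one the calculation gives a barrier of 92.3 kcal/mol in electronic energy above the minimum at the reactant end of the path at M06-2X/def2-TZVP//B3LYP-D3(BJ)/def2-SVP in the gas phase. As for the shift, going from B3LYP-D3(BJ)/def2-SVP to M06-2X/def2-TZVP//B3LYP-D3(BJ)/def2-SVP, in electronic energy in the gas phase, raises the barrier, counted from the minimum at the reactant end of the path, by 6.7 kcal/mol. The products there come with a reaction energy of 72.9 kcal/mol in electronic energy between the minima at the two ends of the path at M06-2X/def2-TZVP//B3LYP-D3(BJ)/def2-SVP in the gas phase.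

Then the remaining functional. The calculation gives a barrier of 89.5 kcal/mol in electronic energy above the minimum at the reactant end of the path at ωB97M-V/def2-TZVP//B3LYP-D3(BJ)/def2-SVP in the gas phase. The products come with a reaction energy of 70.9 kcal/mol in electronic energy between the minima at the two ends of the path at ωB97M-V/def2-TZVP//B3LYP-D3(BJ)/def2-SVP in the gas phase. As for the shift against the geometry's own level, going from B3LYP-D3(BJ)/def2-SVP to ωB97M-V/def2-TZVP//B3LYP-D3(BJ)/def2-SVP, in electronic energy in the gas phase, raises the barrier, counted from the minimum at the reactant end of the path, by 3.9 kcal/mol.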